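On seeing the structures, the forecaster thought of an amino group shifting from one carbon to its neighbour. What can be read off the drawing itself? The reactant is `[H]/[O+:3]=[C-:5]\[C:4](=[CH:2]\C)[NH:9]C` and the product is `C[CH:2]([C:4]#[C:5][OH:3])[NH:9]C`. N9 is bonded to C4 in the reactant and to C2 in the product. So C2-N9 forms and N9-C4 breaks, and the three atoms C2, C4 and N9 make up a ring of three at the transition state.

What would the saddle point look like? The forecaster pictured a bridged arrangement in which nitrogen would reach over to C2 while its old bond to C4 would be stretched but still present. The forecaster reasoned that the carbene carbon C5 was a costly centre, so that turning it into part of an alkyne should release much energy. With such a drive the transition state was expected to be early, with the old bond to nitrogen only somewhat stretched and the new one still long. On the height, the forecaster argued that nitrogen with its lone pair should bridge more willingly than an alkyl group would. It reasoned too that the bridged geometry would have to be paid for and that nitrogen would give up its conjugation with the double bond, so the guessed barrier was of middling height.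

What has to be known next is the geometry. The calculation gives lengths of 1.94 Å for C2-N9 and 1.48 Å for N9-C4 at the transition state. How far has each bond come in its bond order? A convention is needed for that: charges are IAO charges and bond orders are Wiberg bond orders in the IAO basis, at B3LYP-D3(BJ)/def2-SVP on the data set's geometries. On these terms the calculation gives a bond order of 0.51 for C2-N9 at the transition state and a bond order of 0.88 for N9-C4. As shares of the change: C2-N9 has made 49% of its change in bond order, and N9-C4 has made 14% of its change in bond order. For the pair, on average the two forming and breaking bonds stand at 32% of their change in bond order. The neighbouring bonds of the carbon chain are the next thing to ask about, and the calculation gives a bond order of 1.58 for C5-C4 and a bond order of 1.21 for C2-C4.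

How high is the saddle point, and on what footing are the energies given? Here energies are given in electronic energy at B3LYP-D3/TZVP in the gas phase, unless something else is named, and a barrier is counted from the reactant as the data set optimised it on its own. The energies are the RGD1 data set's own, at B3LYP-D3/TZVP; the set assigned the saddle point to this reaction with a trained classifier and reports no path followed from it at a DFT level; bond orders and charges are ours, at B3LYP-D3(BJ)/def2-SVP on the data set's geometries. The calculation gives a barrier of 55.4 kcal/mol in electronic energy at B3LYP-D3/TZVP in the gas phase (above the reactant as the data set optimised it on its own). For the balance of the two sides it gives a reaction energy of -14.0 kcal/mol in electronic energy at B3LYP-D3/TZVP in the gas phase (between the molecules of the two sides, each as the data set optimised it on its own). The way back then has a reverse barrier of 69.4 kcal/mol in electronic energy at B3LYP-D3/TZVP in the gas phase (above the product as the data set optimised it on its own).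

Now the verdicts, item by item. On the look of the saddle point, the blind forecast that the transition state would be early holds: the saddle point is early. On the new bond, the blind forecast of 2.05 Å for C2-N9 at the transition state came out 0.11 Å too long, which counts as a hit. On the old bond, the forecast of 1.72 Å for N9-C4 came out 0.24 Å too long. On the height, the blind forecast of 27.0 kcal/mol for the barrier in electronic energy at B3LYP-D3/TZVP in the gas phase (above the reactant as the data set optimised it on its own) came out 28.4 kcal/mol too low.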